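`O=c1o[c:6](-c2ccccc2)[cH:3][cH:9][cH:2]1.[CH:4]#[CH:7]>>O=C1O[C@@:6]2(c3ccccc3)[CH:3]=[CH:9][C@@H:2]1[CH:4]=[CH:7]2`

`O=c1o[c:6](-c2ccccc2)[cH:3][cH:9][cH:2]1.Cl[C:4]#[CH:7]>>O=C1O[C@@:6]2(c3ccccc3)[CH:3]=[CH:9][C@@H:2]1[C:4](Cl)=[CH:7]2`

Taken from left to right as drawn, the one reaction is a Diels-Alder reaction of a 2-pyrone with an alkyne and so is the other.

The hydrogen member and the chloro member share one left-hand molecule, the pyrone `O=c1[cH:2][cH:9][cH:3][c:6](-c2ccccc2)o1`: a six-membered ring of five carbons and one oxygen, with a carbonyl group on one neighbour of the ring oxygen and a phenyl group on the other. Its partner on the left-hand side is an alkyne, with C4-C7 as the triple bond. The right-hand side of each reaction holds a single molecule. Two bonds form in both reactions, C2-C4 and C6-C7. No bond drawn on the left-hand side is gone, but several change their drawn order: C3-C6 and C2-C9 drop to single bonds, C9-C3 rises to a double bond, and C4-C7 is a double bond on the right-hand side. C2 and C6 are then bridgehead atoms, linked by three bridges of two atoms each: the carbonyl carbon with the ring oxygen, C9 with C3, and C4 with C7.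

The one group that is changed stands on C4: a hydrogen atom in the hydrogen member, a chlorine atom in the chloro member. On each side it sits directly on an atom whose bonds change: at one end of the triple bond on the left-hand side, and on the right-hand side on the alkene carbon bonded to bridgehead C2.

For both members the reaction energy is taken between the separate, relaxed molecules of the two sides, right-hand side less left-hand side; the level B3LYP-D3(BJ)/def2-SVP and the gas phase are common to the four reaction energies; the four numbers rest on the structures optimised at B3LYP-D3(BJ)/def2-SVP, on which the harmonic frequencies are computed at the same level; lower means further towards the negative; at 1.0 kcal/mol or less apart, two reaction energies are too close to call; in the free energies the temperature is 298.15 K and each molecule is an ideal gas at 1 atm; two molecules end as one in both reactions: translation and rotation are given up for vibration, a loss of entropy that the free energy counts and the electronic energy does not. In electronic energy, -32.6 kcal/mol is computed as the reaction energy of the hydrogen member, -37.5 kcal/mol as that of the chloro member; the chloro member's reaction energy is the lower of the two, by 4.9 kcal/mol. The hydrogen member has a reaction energy of -16.5 kcal/mol in free energy, the chloro member one of -21.4 kcal/mol; the chloro member's reaction energy is the lower of the two, by 4.9 kcal/mol. The difference, the chloro member's reaction energy less the hydrogen member's, is itself a reaction energy: that of a formal exchange, the chloro member's reaction run forwards and the hydrogen member's run backwards. The shifts from electronic energy to free energy are +16.1 kcal/mol (the hydrogen member) and +16.1 kcal/mol (the chloro member); the difference is -4.9 kcal/mol both times: unchanged to the tenth. In this class, where 533 pairs of 315 reactions are counted, 0.6 kcal/mol is the median size of a difference's change, 17.9 kcal/mol that of a reaction energy's shift; in eight pairs out of ten the change is 1.9 kcal/mol or less; a lower member is named in electronic energy in 414 pairs; in free energy that member stays lower in 359, gives way in 2, and the call is too close in 53; this pair was itself counted. For one more pair from the class, the difference in free energy can be put equal to the one in electronic energy, a rule that is off by 1.9 kcal/mol or less eight times out of ten; of the 414 ranked pairs the ranking survives in 359; the 0.6 kcal/mol of a difference compares with 17.9 kcal/mol for a reaction energy on its own: at least double; the accuracy of the harmonic treatment is not what these counts test. In this pair the difference is the same to the tenth at both settings, within the rule's 1.9 kcal/mol; in electronic energy as in free energy, the lower reaction energy belongs to the chloro member.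

How often such an estimate holds was counted on some computed cases of the class; for further cases it may hold less often.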